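`C[C:8](=[O:3])[O:7][CH2:4][CH2:9]c1cccc(C#N)c1`

Study notes, one step, groups at the reacting atoms: the ester oxygen O7 carries an acetyl group whose carbon C8 bears a methyl group, C4 is the methylene carbon on O7, and C9 is the benzylic carbon next to it, on a benzene ring with a cyano group meta to the side chain. The step as drawn: `C[C:8](=[O:3])[O:7][CH2:4][CH2:9]c1cccc(C#N)c1>>C[C:8]([OH:3])=[O:7].N#Cc1cccc([CH:9]=[CH2:4])c1`. The step drawn here, read from left to right, is an ester pyrolysis (syn elimination of an acid from a carboxylic or carbonic ester). The left side is a single molecule, an acetate ester whose alcohol part is a cyanophenylethyl chain. The right side holds two molecules: acetic acid and a styrene with its cyano group meta to the vinyl group. New on the product side is the H9-O3 bond: O3, the carbonyl oxygen of the ester, is the hydroxyl oxygen of the acid. Gone are the H9-C9 bond and the C4-O7 bond. C9-C4 rises to a double bond, the vinyl group of the styrene. O7-C8 rises to a double bond, the carbonyl of the acid, and C8-O3 drops to a single bond. C9 bears two hydrogens on the left side, and H9 is the one of them that moves. At the transition state the reacting atoms form a ring of six atoms. Both reaction energies are taken between the separate, relaxed molecules of the two sides, the reactant side's energy being taken off the product side's; the geometries, the harmonic frequencies and the energies all come from one level, B3LYP-D3(BJ)/def2-SVP in the gas phase; in this class one molecule becomes two; free energies are for ideal gases at 298.15 K, each species at 1 atm. The correction of this step is -15.4 kcal/mol: its reaction energy is 18.7 kcal/mol in electronic energy and 3.3 kcal/mol in free energy. -12.9 kcal/mol is the entropy term by itself: splitting one molecule into two trades vibration for translation and rotation; the rest of the correction, -2.5 kcal/mol, is zero-point energy and thermal enthalpy. Class aside, over 8,144 computed steps in which one molecule becomes two, none larger than 24 non-hydrogen atoms, around a median of -15.1 kcal/mol, four in five of the corrections lie from -17.1 kcal/mol to -13.3 kcal/mol; for a step whose class is not counted, that gives: electronic reaction energy less 15.1 kcal/mol, margin 2.0 kcal/mol. The margin is too narrow for some kinds of splitting, though, which take off about 18 kcal/mol. In this class by itself 226 steps are counted: a median correction of -14.9 kcal/mol, with four in five from -15.9 kcal/mol to -14.0 kcal/mol; this step's own correction lies inside that range. The finer rule puts the reaction energy in free energy of a further step of the class at its electronic reaction energy less 14.9 kcal/mol, margin 1.0 kcal/mol (how far that range reaches from its median); neither margin says how accurate a reaction energy is at this level: each measures the spread of the correction. Worked on this step, the rule by the count of molecules gives 3.6 kcal/mol; computed: 3.3 kcal/mol; 0.3 kcal/mol apart, inside the count's margin of 2.0 kcal/mol. Worked with the class's median, 18.7 kcal/mol less 14.9 kcal/mol comes to 3.8 kcal/mol, 0.5 kcal/mol from the computed 3.3 kcal/mol, inside the class's margin of 1.0 kcal/mol; on this step the rule by the count of molecules is the closer of the two.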